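Notes to self on the hydrogen shift in `CC(=O)NC1C=CC=C1`: the blind reasoning comes up front, the calculation behind it. What the forecaster could see: the two drawn structures, the list of bonds that change, the method and the medium, and the questions put to it. What it could not see: any energy, any length, any bond order from the calculation itself.

The structures, read plainly. The reactant `CC(=O)N[C@H:6]1[CH:4]=[CH:9][CH:1]=[CH:3]1` is a five-membered carbon ring. C6 is the saturated carbon; it bears H6 and the nitrogen of the acetamido group. The other four ring carbons are drawn as two double bonds, C4-C9 on one side and C1-C3 on the other. In the product `CC(=O)N[C:6]1=[CH:4][CH:9]=[CH:1][CH2:3]1` the hydrogen sits on C3, the ring neighbour of C6. H6-C6 breaks and H6-C3 forms. C6-C4 rises to a double bond and so does C9-C1. C4-C9 drops to a single bond, and C1-C3 drops to a single bond too. The ring stays closed and the acetamido group stays on C6.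

Now the forecaster's reasoning, kept short. The forecaster pictured H6 bridging C6 and C3 while the double bonds walk one position round the ring. It reasoned that the nitrogen is cut off from the diene in the reactant and would be joined to it through C6 in the product. The product should then be the more stable isomer, and the forecaster expected this to bring the barrier somewhat under that of the unsubstituted ring. The forecaster argued that the nitrogen would also help with positive character building up on C6 as its bond to hydrogen stretches. Against that, the forecaster thought the intrinsic cost of the shift would remain, since the ring has small freedom to adjust. For the geometry it expected H6 close to midway, with the breaking bond the shorter of the two, since the step should release energy. The forecaster judged that such a bridging arrangement should count as a central transition state.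

On to the calculation, geometry before energy. At the start of the path the optimised structure has an H6-C6 distance of 1.11 Å at the reactant end of the path. At the saddle point this same bond is stretched, with an H6-C6 distance of 1.31 Å at the transition state. Concerning this breaking bond: the forecast of 1.40 Å for H6-C6 is 0.09 Å longer than the calculated value and counts as a hit. The other contact of the hydrogen is the new one to C3, and the saddle point shows an H6-C3 distance of 1.36 Å. The forecast of 1.50 Å for H6-C3 is 0.14 Å longer than the calculated value and counts as a hit. For reference, the finished bond comes out with an H6-C3 distance of 1.10 Å at the product end of the path. The saddle point carries a single imaginary frequency of 1223i cm-1, and in that mode H6-C3 makes up 57% of the stretching of the two forming and breaking bonds in the imaginary mode.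

Next question: how high is the climb? A convention to fix for these notes: the level is ωB97M-V/def2-TZVP//B3LYP-D3(BJ)/def2-SVP in the gas phase and the energies are given in electronic energy, unless something else is named; a barrier is counted from the minimum at the reactant end of the path. The shift has to pass a barrier in electronic energy above the minimum at the reactant end of the path at ωB97M-V/def2-TZVP//B3LYP-D3(BJ)/def2-SVP in the gas phase that comes to 25.2 kcal/mol. As to that height, the blind forecast of 24.0 kcal/mol for the barrier in electronic energy above the minimum at the reactant end of the path at ωB97M-V/def2-TZVP//B3LYP-D3(BJ)/def2-SVP in the gas phase lies 1.2 kcal/mol under the calculated value and counts as a hit. Across the whole step the calculation finds a -6.0 kcal/mol reaction energy in electronic energy between the minima at the two ends of the path at ωB97M-V/def2-TZVP//B3LYP-D3(BJ)/def2-SVP in the gas phase.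

Last question: where along the change does the saddle point stand? One more convention: the bond orders are of Wiberg's kind, in the IAO basis and the charges are IAO charges, at B3LYP-D3(BJ)/def2-SVP. The hydrogen at the saddle point has a bond order of 0.46 for H6-C6 at the transition state and a bond order of 0.40 for H6-C3. Counted as progress, H6-C6 has made 48% of its change in bond order, and H6-C3 has made 43% of its change in bond order. The ring bonds at that point show a bond order of 1.29 for C6-C4, a bond order of 1.48 for C4-C9 and a bond order of 1.43 for C9-C1, and the remaining one has a bond order of 1.39 for C1-C3. On average the two forming and breaking bonds stand at 46% of their change in bond order. About the position of the transition state, the blind forecast that the transition state would be central holds: the saddle point is central.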